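Take the groups on the reacting carbons in `C[C@@H:4]([CH:8]=[CH2:3])[CH2:6][C:1](F)=[CH2:7]>>C/[CH:4]=[CH:8]\[CH2:3][CH2:7][C:1](F)=[CH2:6]`. C4 carries a methyl group and stands next to the vinyl group, whose carbons are C8 and C3. C1 carries the fluorine and holds C7 as a methylene end. C6 is the methylene that bridges C4 and C1.

The step drawn here, read from left to right, is a Cope rearrangement.

The new bond C3-C7 forms and C4-C6 breaks. C3-C8 drops to a single bond and C8-C4 rises to a double bond. C1-C7 drops to a single bond and C6-C1 rises to a double bond. At the saddle point the reacting atoms form a ring of six atoms, in a boat shape.

The forecaster reasoned that the boat would cost energy, since the two allylic fragments would lie eclipsed. It reasoned that the methyl on C4 would help slightly by weakening the breaking bond. The forecaster judged the influence of the fluorine on C1 to be small, since it would stay on a doubly bonded carbon. The forecaster reasoned that the internal alkene in the product would outweigh its cis geometry and the lost branching, so the step should run mildly downhill.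

Now for the numbers: what follows is electronic energy at ωB97M-V/def2-TZVP on geometries from B3LYP-D3(BJ)/def2-SVP in the gas phase, with each barrier counted from the reactant at its lowest located minimum, wherever nothing else is named. The calculation puts the saddle point at a barrier of 46.1 kcal/mol above the reactant at its lowest located minimum, in electronic energy at ωB97M-V/def2-TZVP//B3LYP-D3(BJ)/def2-SVP in the gas phase. The blind forecast of 39.0 kcal/mol for the barrier in electronic energy above the reactant at its lowest located minimum at ωB97M-V/def2-TZVP//B3LYP-D3(BJ)/def2-SVP in the gas phase lies 7.1 kcal/mol under the calculated value.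

Next on the ladder stands a barrier of 45.0 kcal/mol above the reactant at its lowest located minimum, in electronic energy with zero-point energy at ωB97M-V/def2-TZVP//B3LYP-D3(BJ)/def2-SVP in the gas phase. The enthalpy of activation is the heat content of the saddle point minus that of the reactant, with vibrations and thermal motion included. For this step the enthalpy entry is a barrier of 44.4 kcal/mol above the reactant at its lowest located minimum, in enthalpy at ωB97M-V/def2-TZVP//B3LYP-D3(BJ)/def2-SVP in the gas phase. Free energy brings a barrier of 46.4 kcal/mol above the reactant at its lowest located minimum, in free energy (harmonic, 1 atm) at ωB97M-V/def2-TZVP//B3LYP-D3(BJ)/def2-SVP in the gas phase. A different treatment of the low modes leaves a barrier of 45.8 kcal/mol above the reactant at its lowest located minimum, in free energy (low modes after Grimme, 1 atm) at ωB97M-V/def2-TZVP//B3LYP-D3(BJ)/def2-SVP in the gas phase. The standard state comes at the end of the ladder, with a barrier of 46.4 kcal/mol above the reactant at its lowest located minimum, in free energy (harmonic, 1 M) at ωB97M-V/def2-TZVP//B3LYP-D3(BJ)/def2-SVP in the gas phase on the harmonic route and a barrier of 45.8 kcal/mol above the reactant at its lowest located minimum, in free energy (low modes after Grimme, 1 M) at ωB97M-V/def2-TZVP//B3LYP-D3(BJ)/def2-SVP in the gas phase on the low-mode route.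

The method is the other choice to look at. One set of structures, the saddle point and the minima on both sides as optimised at B3LYP-D3(BJ)/def2-SVP, gives a barrier in electronic energy above the reactant at its lowest located minimum in the gas phase of 39.4 kcal/mol at B3LYP-D3(BJ)/def2-SVP, 42.4 kcal/mol at B3LYP/6-31G(d), 40.9 kcal/mol at PBE0-D3(BJ)/def2-TZVP and 46.1 kcal/mol at ωB97M-V/def2-TZVP. Two of these gaps are worth spelling out. With B3LYP-D3(BJ)/def2-SVP as the reference, B3LYP/6-31G(d)//B3LYP-D3(BJ)/def2-SVP gives a barrier, counted from the reactant at its lowest located minimum, that is 3.0 kcal/mol higher, in electronic energy in the gas phase. With B3LYP-D3(BJ)/def2-SVP as the reference, PBE0-D3(BJ)/def2-TZVP//B3LYP-D3(BJ)/def2-SVP gives a barrier, counted from the reactant at its lowest located minimum, that is 1.5 kcal/mol higher, in electronic energy in the gas phase.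

That leaves where the step leads. The path ends with a -1.4 kcal/mol reaction energy between the minima at the two ends of the path, in electronic energy at ωB97M-V/def2-TZVP//B3LYP-D3(BJ)/def2-SVP in the gas phase. The geometry method gives a -1.9 kcal/mol reaction energy between the minima at the two ends of the path, in electronic energy at B3LYP-D3(BJ)/def2-SVP in the gas phase. The calculation also has a -0.7 kcal/mol reaction energy between the reactant and the product, each at its lowest located minimum, in electronic energy at ωB97M-V/def2-TZVP//B3LYP-D3(BJ)/def2-SVP in the gas phase. The blind forecast of -3.0 kcal/mol for the reaction energy in electronic energy between the reactant and the product, each at its lowest located minimum at ωB97M-V/def2-TZVP//B3LYP-D3(BJ)/def2-SVP in the gas phase lies 2.3 kcal/mol under the calculated value.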